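Notes to self on the addition of `C[C:6]#[N+:3][O-:4]` to `CC(=O)C1=CC(=O)[CH:7]=[CH:8]C1=O`. Start with the drawn structures. C6 of the first molecule carries a methyl group and is triply bonded to N3, which bears the formal positive charge; O4 on N3 bears the negative one. In the second molecule C7 and C8 are two ring carbons that each carry a hydrogen, and each sits next to a ring carbonyl group. The acetyl group is on the other double bond of that ring, across from the reacting pair. C6-C8 forms and O4-C7 forms, giving `CC(=O)C1=CC(=O)[C@@H]2ON=C(C)[C@@H]2C1=O`, where a five-membered ring is fused onto the six-membered one.

The forecaster reasoned that a double bond flanked by two carbonyl groups should be a willing partner for this dipole. It thought that the acetyl and methyl groups would help further, and that lost conjugation in the ring would cost something on the way up. For the reaction energy the forecaster argued that trading two pi bonds for two sigma bonds should release a lot of energy.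

Convention for everything below: barriers are counted from the separated molecules; unless something else is named they are given in electronic energy, in the gas phase, at ωB97M-V/def2-TZVP//B3LYP-D3(BJ)/def2-SVP. For the saddle point I get a 7.8 kcal/mol barrier in electronic energy above the separated molecules at ωB97M-V/def2-TZVP//B3LYP-D3(BJ)/def2-SVP in the gas phase. On the height of the climb, the blind forecast of 11.0 kcal/mol for the barrier in electronic energy above the separated molecules at ωB97M-V/def2-TZVP//B3LYP-D3(BJ)/def2-SVP in the gas phase lies 3.2 kcal/mol over the calculated value. The whole step has a reaction energy in electronic energy between the separate, relaxed molecules of the two sides at ωB97M-V/def2-TZVP//B3LYP-D3(BJ)/def2-SVP in the gas phase that comes to -41.8 kcal/mol. The blind forecast of -42.0 kcal/mol for the reaction energy in electronic energy between the separate, relaxed molecules of the two sides at ωB97M-V/def2-TZVP//B3LYP-D3(BJ)/def2-SVP in the gas phase lies 0.2 kcal/mol under the calculated value and counts as a hit.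

Now the starting point of the count. The two partners form a complex on their way in, and from there the same saddle point stands at a 15.6 kcal/mol barrier in electronic energy above the complex of the two partners at ωB97M-V/def2-TZVP//B3LYP-D3(BJ)/def2-SVP in the gas phase. At the geometry's own level, counted from the complex of the two partners the barrier in electronic energy at B3LYP-D3(BJ)/def2-SVP in the gas phase is 10.7 kcal/mol higher than counted from the separated molecules. Keep basis-set superposition in mind: with a double-zeta basis, partners that sit close use each other's basis functions, so the complex and the saddle point both come out a few kcal/mol too low relative to the separated molecules.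

Then the level of theory: with the saddle point and the minima on both sides kept as optimised at B3LYP-D3(BJ)/def2-SVP, the barrier in electronic energy above the separated molecules in the gas phase comes to 3.2 kcal/mol at B3LYP-D3(BJ)/def2-SVP, 10.4 kcal/mol at B3LYP/6-31G(d), 1.9 kcal/mol at B3LYP-D3(BJ)/6-31G(d) and 7.8 kcal/mol at ωB97M-V/def2-TZVP. Shift by shift, going from B3LYP-D3(BJ)/def2-SVP to B3LYP/6-31G(d)//B3LYP-D3(BJ)/def2-SVP, in electronic energy in the gas phase, raises the barrier, counted from the separated molecules, by 7.2 kcal/mol. Also, going from B3LYP-D3(BJ)/def2-SVP to B3LYP-D3(BJ)/6-31G(d)//B3LYP-D3(BJ)/def2-SVP, in electronic energy in the gas phase, lowers the barrier, counted from the separated molecules, by 1.3 kcal/mol.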